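For the step `Fc1ccccc1/[N:4]=[CH:8]/[C:3]1=[C:9]([CH3:6])CCC1>>Fc1ccccc1[NH:4]/[CH:8]=[C:3]1/CCC[C:9]1=[CH2:6]`, how far does the barrier differ from one level of theory to the next?

H6-N4 has to form and H6-C6 has to break. H6 starts on the methyl carbon C6, which hangs on C9, and it ends on the imine nitrogen N4, which carries the fluorophenyl group. The chain C9, C3, C8 lies between the two ends. C6-C9 rises to a double bond and C3-C8 rises to a double bond. C9-C3 drops to a single bond and C8-N4 drops to a single bond. The three ring methylene groups and the fluorophenyl group keep their bonds as drawn. The step drawn here, read from left to right, is a [1,5] sigmatropic shift of hydrogen from a methyl group, cis to the imine carbon and facing the lone pair of nitrogen, to the nitrogen of a 1-azadiene, giving a dienamine.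

The saddle point of this step and the minima on both sides were optimised at B3LYP-D3(BJ)/def2-SVP in the gas phase. Every other level in this answer is a single point on those structures. What does each of the five other levels do to the barrier? Which way does each shift go, and how large is it? What is the barrier itself at each level, and what is the reaction energy?

Unless something else is named, an energy here is an electronic energy at B3LYP-D3(BJ)/def2-SVP in the gas phase and a barrier is counted from the reactant at its lowest located minimum.

The first level to take keeps the functional of the optimisation and swaps the basis set. Going from B3LYP-D3(BJ)/def2-SVP to B3LYP-D3(BJ)/6-31G(d)//B3LYP-D3(BJ)/def2-SVP, in electronic energy in the gas phase, raises the barrier, counted from the reactant at its lowest located minimum, by 3.9 kcal/mol. Next comes a second functional, at two basis sets. Going from B3LYP-D3(BJ)/def2-SVP to M06-2X/6-311+G(d,p)//B3LYP-D3(BJ)/def2-SVP, in electronic energy in the gas phase, raises the barrier, counted from the reactant at its lowest located minimum, by 3.5 kcal/mol, and going from B3LYP-D3(BJ)/def2-SVP to M06-2X/6-31G(d)//B3LYP-D3(BJ)/def2-SVP, in electronic energy in the gas phase, raises the barrier, counted from the reactant at its lowest located minimum, by 5.2 kcal/mol. A third functional closes the series, again at two basis sets. Going from B3LYP-D3(BJ)/def2-SVP to ωB97X-D/6-311+G(d,p)//B3LYP-D3(BJ)/def2-SVP, in electronic energy in the gas phase, raises the barrier, counted from the reactant at its lowest located minimum, by 3.3 kcal/mol, and going from B3LYP-D3(BJ)/def2-SVP to ωB97X-D/def2-SVP//B3LYP-D3(BJ)/def2-SVP, in electronic energy in the gas phase, raises the barrier, counted from the reactant at its lowest located minimum, by 1.2 kcal/mol.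

Now the barriers themselves, in the same order of levels, with the geometry's own level at the head. The barrier in electronic energy above the reactant at its lowest located minimum in the gas phase, always with the saddle point and the minima on both sides as optimised at B3LYP-D3(BJ)/def2-SVP, comes to 28.1 kcal/mol at B3LYP-D3(BJ)/def2-SVP, 32.0 kcal/mol at B3LYP-D3(BJ)/6-31G(d), 31.6 kcal/mol at M06-2X/6-311+G(d,p), 33.3 kcal/mol at M06-2X/6-31G(d), 31.4 kcal/mol at ωB97X-D/6-311+G(d,p) and 29.3 kcal/mol at ωB97X-D/def2-SVP.

The reaction energy is the last question, and the levels keep their order. At the head stands a reaction energy of 3.7 kcal/mol at B3LYP-D3(BJ)/def2-SVP in the gas phase, in electronic energy, between the reactant and the product, each at its lowest located minimum. With the functional of the optimisation kept, next comes a reaction energy of 8.5 kcal/mol at B3LYP-D3(BJ)/6-31G(d)//B3LYP-D3(BJ)/def2-SVP in the gas phase, in electronic energy, between the reactant and the product, each at its lowest located minimum. The second functional gives a reaction energy of 4.9 kcal/mol at M06-2X/6-311+G(d,p)//B3LYP-D3(BJ)/def2-SVP in the gas phase, in electronic energy, between the reactant and the product, each at its lowest located minimum and a reaction energy of 8.0 kcal/mol at M06-2X/6-31G(d)//B3LYP-D3(BJ)/def2-SVP in the gas phase, in electronic energy, between the reactant and the product, each at its lowest located minimum. The third functional closes the series with a reaction energy of 5.1 kcal/mol at ωB97X-D/6-311+G(d,p)//B3LYP-D3(BJ)/def2-SVP in the gas phase, in electronic energy, between the reactant and the product, each at its lowest located minimum and a reaction energy of 3.8 kcal/mol at ωB97X-D/def2-SVP//B3LYP-D3(BJ)/def2-SVP in the gas phase, in electronic energy, between the reactant and the product, each at its lowest located minimum.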